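The forecaster saw the drawn structures and the list of bonds that change. It saw no energy, no length and no bond order from the calculation. The step as drawn is `[C:8](C)([O:10][c:7]1nc(O)[cH:11][c:4](-c2sc3nnc(-c4cc(ccc4Cl)OC)n3n2)[cH:1]1)(C)[CH:3]=[CH2:5]>>C[C:8](=[CH:3][CH2:5][C@@H:1]1[C:7](=[O:10])N=C([CH:11]=[C:4]1c1nn2c(nnc2-c2c(Cl)ccc(OC)c2)s1)O)C`

The drawing shows a Claisen shift of an allyl aryl ether.

The reactant has a six-membered ring with one ring nitrogen and a hydroxyl group. O10 links the ring carbon C7 to C8, and C8 carries two methyl groups and the vinyl group made of C3 and C5. C1 is the ring carbon between C7 and C4, and C4 bears the fused heteroaryl group. As a chemist reads the drawing, one bond forms, C5-C1, and one breaks, C8-O10. In the product O10 is a carbonyl oxygen on C7, and C1 carries the chain through C5. C3-C8 becomes double and C5-C3 turns into a single bond, which leaves the two methyl groups on an alkene end.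

The forecaster reasoned that the main cost would be giving up the aromatic ring. It reasoned that the tertiary C8 should weaken the carbon-oxygen bond and that partial positive charge would be well supported there. The forecaster argued that the ring nitrogen should make the oxygen a better leaving partner. It expected the carbonyl forming at C7 to help a little. The forecaster expected a small penalty from the heteroaryl group on C4 as C5 came close. The forecaster judged that these gains should outweigh that penalty. It pictured a somewhat dissociative transition state. It expected C8-O10 to be well stretched from a normal length. The forecaster reasoned that C5-C1 should remain long because bond breaking would run ahead of bond making.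

Now for the numbers a synthetic chemist would want to check.

Both energies and geometries were obtained with OrbMol v2, which is a neural network potential.

Barriers start from the starting minimum, in gas-phase electronic energy, unless said otherwise.

The step has a 30.4 kcal/mol barrier. The blind guess of 30.0 kcal/mol for the barrier came out 0.4 kcal/mol too low. The path was followed from one starting conformer.

For the step as a whole there is a reaction energy that comes to 1.6 kcal/mol between the two end minima.

Next come the bonds themselves. GFN2-xTB yielded the bond orders, of Wiberg's kind. The two drawn bonds carry a bond order of 0.31 for C5-C1 at the saddle and a bond order of 0.22 for C8-O10. The allyl unit shows a bond order of 1.39 for C3-C8 and a bond order of 1.51 for C5-C3. Around C7 the calculation shows a bond order of 1.49 for O10-C7 and a bond order of 1.17 for C7-C1. In the ring there are also a bond order of 1.25 for C1-C4 and a bond order of 1.49 for C4-C11.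

That leaves the distances. The ether bond has a C8-O10 length of 1.47 Å at the path's reactant end and a C8-O10 distance of 2.18 Å at the saddle. The guess of 2.30 Å for C8-O10 ended up 0.12 Å too long.

The new bond comes in with C5-C1 at 1.56 Å at the product end and a C5-C1 distance of 2.23 Å at the saddle point. The forecast of 2.42 Å for C5-C1 came out 0.19 Å too long. The potential stands in for ωB97M-V/def2-TZVPD. A correction fitted to DFT on similar steps lowered the energy of the saddle point by three tenths of a kcal/mol.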